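What happens to this anion as its nitrogen-oxygen bond goes, and how high does the path climb on the way?

Let us begin at the reactant end and read the anion atom by atom: `CC(=O)OC[CH2:6][C:5](=[O:4])[N-:2][O:7][C:3](C)=O`. N2 carries the negative charge. It is bonded to two atoms, the carbonyl carbon C5 and the oxygen O7. C5 also holds the carbonyl oxygen O4 and the methylene carbon C6, and C6 belongs to a two-carbon chain whose other end carries an ester group. O7 is bonded to C3, the carbonyl carbon of an acetyl group.

Now set the two sides of the step next to each other: `CC(=O)OC[CH2:6][C:5](=[O:4])[N-:2][O:7][C:3](C)=O>>CC(=O)OC[CH2:6][N:2]=[C:5]=[O:4].C[C:3](=O)[O-:7]`. As drawn, from left to right, this step is a Lossen rearrangement of an O-acyl hydroxamate anion to an isocyanate and a carboxylate ion.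

Compare the atoms on the two sides. On the right, C6 is bonded to N2 and C5 has lost C6, so C6-N2 forms and C6-C5 breaks. O7 has parted from N2, so N2-O7 breaks as well. That makes one new bond and two broken ones. C5 keeps N2 and O4, and C5-N2 rises to a double bond, which gives the isocyanate `CC(=O)OCCN=C=O`. O7 and C3 leave as the carboxylate ion `C[C:3](=O)[O-:7]`, and O7 carries the negative charge there.

For the path itself we need the calculation. Energies are given in electronic energy at B3LYP-D3(BJ)/ma-def2-SVP (with p functions on hydrogen) in a conductor-like polarizable continuum model of water, unless something else is named, and a barrier is counted from the minimum at the reactant end of the path; the geometries were optimised in that medium too. Also, the bond orders are of Wiberg's kind, in the IAO basis.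

Keep your eye on N2-O7, with C6-N2 and C6-C5 beside it. 24% into the stretch of the path in which the bonds change, the electronic energy at B3LYP-D3(BJ)/ma-def2-SVP (with p functions on hydrogen) in a conductor-like polarizable continuum model of water stands at 21.1 kcal/mol above the minimum at the reactant end of the path; C6-N2 is 2.21 Å long (bond order 0.10), C6-C5 is 1.60 Å long (0.83), N2-O7 is 1.93 Å long (0.58).

Where does the transition state lie? The transition state comes at 45% of the stretch of the path in which the bonds change. How high is the climb to it? The computed path carries a 28.7 kcal/mol barrier in electronic energy above the minimum at the reactant end of the path at B3LYP-D3(BJ)/ma-def2-SVP (with p functions on hydrogen) in a conductor-like polarizable continuum model of water; beside it stands a 31.5 kcal/mol barrier in electronic energy above the minimum at the reactant end of the path at ωB97M-V/def2-TZVP//B3LYP-D3(BJ)/ma-def2-SVP (with p functions on hydrogen) in a conductor-like polarizable continuum model of water.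

How far have the bond changes come at this transition state? Judged by how far the bond changes have come at the transition state, 50% on average (under 40% early, over 60% late), the transition state is central; the per cent of the stretch says where it lies on the way, which is another measure.

Do the three bonds change together, or one after the other? Along the path C6-N2 lags behind N2-O7, and along the path N2-O7 changes before C6-C5.

And at the transition state itself, where does N2-O7 stand against C6-N2 and C6-C5? At the transition state, C6-N2 is less advanced than N2-O7, and N2-O7 is further along than C6-C5 at the transition state. The path runs in one stage.

Beyond the transition state, look at C6-C5 and C6-N2. 76% into the stretch of the path in which the bonds change, the electronic energy at B3LYP-D3(BJ)/ma-def2-SVP (with p functions on hydrogen) in a conductor-like polarizable continuum model of water stands at 7.4 kcal/mol above the minimum at the reactant end of the path; C6-N2 is 1.73 Å long (bond order 0.72), C6-C5 is 1.99 Å long (0.16), N2-O7 is 2.51 Å long (0.01). At 76% of that stretch the path is not yet at its end: the energy there lies 42.2 kcal/mol above the minimum at the product end of the path. For the whole step, the calculation finds a -34.8 kcal/mol reaction energy in electronic energy between the minima at the two ends of the path at B3LYP-D3(BJ)/ma-def2-SVP (with p functions on hydrogen) in a conductor-like polarizable continuum model of water.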